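A: One look at `[H]/N=[C:7](\C)[N:5](O)/[C:2](N)=[N:6]/[H]>>[H]/N=[C:7](\C)[NH:6]/[C:2](N)=[N:5]/O` and the eye goes to C7, which moves from N5 to N6 across C2. C7 carries a methyl group and an imine nitrogen on both sides of the arrow, and N5 keeps its hydroxyl group. N5-C2 rises to a double bond, and C2-N6 drops to a single bond.

B: How did the forecaster picture that move?

A: The forecaster reasoned that this was a shift of one carbon between two nitrogens. It pictured a single cyclic transition state, a ring of four atoms made of C7, N5, C2 and N6.

B: And what would the climb cost?

A: The forecaster reasoned that N6 should attack C7 readily and that the hydroxyl group should make N5 a tolerable leaving nitrogen. It argued that poor orbital overlap in a four-centre shift should make the climb costly anyway, and that the change of the hydroxyl-bearing nitrogen into an imine nitrogen should make the step exothermic. It guessed a barrier trimmed slightly by that downhill balance.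

B: What did it make of the position of the saddle point?

A: The forecaster reasoned that an exothermic step in a constrained ring should place the saddle point toward the reactant. It expected N5-C7 to be stretched moderately and C7-N6 to be still long, and it concluded that the transition state would be early.

B: Then the calculation. On what footing are its energies?

A: The level is B3LYP-D3(BJ)/def2-SVP in the gas phase and the energies are given in electronic energy, unless something else is named; a barrier is counted from the minimum at the reactant end of the path.

B: How high is the climb?

A: The calculation arrives at a barrier of 53.4 kcal/mol in electronic energy above the minimum at the reactant end of the path at B3LYP-D3(BJ)/def2-SVP in the gas phase. The blind forecast of 28.0 kcal/mol for the barrier in electronic energy above the minimum at the reactant end of the path at B3LYP-D3(BJ)/def2-SVP in the gas phase was 25.4 kcal/mol too low.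

B: And the overall energy balance of the step?

A: The step has a reaction energy in electronic energy between the minima at the two ends of the path at B3LYP-D3(BJ)/def2-SVP in the gas phase that comes to -1.8 kcal/mol.

B: Now N5-C7, the bond that breaks.

A: The optimised structures have N5-C7 at 1.38 Å at the reactant end of the path and N5-C7 at 1.74 Å at the transition state. The forecast of 1.60 Å for N5-C7 was 0.14 Å too short, which counts as a hit.

B: And C7-N6, the new bond?

A: The computed path has C7-N6 at 1.40 Å at the product end of the path and C7-N6 at 1.79 Å at the transition state. The forecast of 2.00 Å for C7-N6 was 0.21 Å too long.

B: Can the two be set side by side?

A: C7-N6 at the transition state, 1.79 Å, is longer than N5-C7, 1.74 Å.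

B: Is this a true saddle point, and what moves in it?

A: The structure has a single imaginary frequency of 563i cm-1. C7-N6 makes up 72% of the stretching of the two forming and breaking bonds in the imaginary mode, and N5-C7 makes up 28% of the stretching of the two forming and breaking bonds in the imaginary mode.

B: Where does the charge sit along the way?

A: Charges are IAO charges and bond orders are Wiberg bond orders in the IAO basis. The leaving nitrogen N5 carries 0.02 e on N5 at the reactant end of the path and then -0.13 e on N5 at the transition state. For N6 the calculation has -0.58 e on N6 at the reactant end of the path and then -0.44 e on N6 at the transition state. The migrating carbon has 0.26 e on C7 at the reactant end of the path and then 0.32 e on C7 at the transition state.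

B: How far have the bonds come?

A: The two bonds to C7 show a C7-N6 bond order of 0.53 and an N5-C7 bond order of 0.58. On the other side of the ring, the computed structure shows an N5-C2 bond order of 1.30 and a C2-N6 bond order of 1.37. C7-N6 has covered 48% of the way to its product bond order, and N5-C7 has covered 50% of the way to its product bond order. The two forming and breaking bonds have made 49% of their change in bond order on average. N5-C7 and C7-N6 are about equally far along at the transition state. The blind forecast that the transition state would be early does not hold: the saddle point is central.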